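Look at what is attached to the reacting atoms. On one side you have `COC(=O)[CH:2]=[N+:7]=[N-:4]`: C2 carries one hydrogen and a methyl ester group, and it is joined to a chain of two nitrogens, N7 in the middle and N4 at the end. N7 bears a formal plus charge and N4 a formal minus charge. On the other side you have `CC(=O)[C:1]#[CH:9]`: C1 carries an acetyl group, C9 carries one hydrogen, and a triple bond joins the two carbons. Each partner thus has a carbonyl carbon directly attached to a reacting carbon.

What do the two partners give? The product as drawn is `COC(=O)[C@@H:2]1[N:7]=[N:4][C:1](C(C)=O)=[CH:9]1`. Which end meets which? Follow the labels: C2, with the ester group, meets C9, with the hydrogen, and N4 meets C1, with the acetyl group. The product has a five-membered ring, running C2, N7, N4, C1, C9 and back to C2, and C9 stands between the two carbons that bear the carbonyl groups.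

Now you can count the changes in the drawn bonds. Two new bonds close the ring, C2-C9 and N4-C1. C2-N7 is drawn double in the diazo partner and single in the product, C9-C1 is triple on one side and double on the other, and N7-N4 is drawn double on both sides. The formal charges are gone from the product as drawn. C2 now has four different neighbours: a hydrogen, the ester group, N7 and C9. It is a stereocentre, and the product is drawn as one mirror form. At the saddle point, the reacting atoms form a ring of five atoms.

How high is the barrier for this step?

Each number in a solvent rests on single points at the gas-phase geometries, in electronic energy at B3LYP-D3(BJ)/def2-SVP, and is set against the gas phase; the barrier is counted from the complex of the two partners; up to 0.5 kcal/mol counts as about the same. For this saddle point the calculation finds a barrier of 17.9 kcal/mol in the gas phase. For acetonitrile, the conductor-like model lowers the barrier by 1.0 kcal/mol; SMD lowers it by 1.2 kcal/mol. For toluene, the conductor-like model lowers the barrier by 0.5 kcal/mol; SMD lowers it by 0.8 kcal/mol: the first counts as about the same as in the gas phase. Between the two solvents in the conductor-like model the barrier differs by 0.5 kcal/mol, which counts as about the same. The charges are IAO charges. The labelled atoms are C2 with its ester group, the two nitrogens N7 and N4, and the two alkyne carbons C1 and C9; at them C2-C9 and N4-C1 form, C2-N7 drops to a single bond and C9-C1 drops to a double bond. Signs aside, the labelled atoms bear 0.17 e less charge at the transition state than at the reactant end of the path. Of every 100 steps computed alike whose labelled atoms bear over 0.10 e less charge, signs aside, at the transition state, acetonitrile in the conductor-like model lowers the barrier in 31, leaves it about the same in 36 and raises it in 33: this step is one of the 31 with the lower barrier; in SMD acetonitrile lowers this step's barrier.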